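In the pyrone `O=c1o[cH:5][cH:1][cH:8][cH:3]1`, the ring carbon C5 carries the ring oxygen, and C3 stands next to the carbonyl carbon of the ring ester group. Between these two atoms lie C1 and C8, giving a chain of four ring carbons in the sequence C3, C8, C1, C5, with C3 and C5 as its two ends. The pyrone ring has six members: five carbons and one oxygen. In the alkene `O=C/[CH:7]=[CH:9]/c1ccco1`, the double bond joins C7 and C9. C7 bears the aldehyde group, and C9 bears a furan ring, attached through the furan carbon next to its oxygen. The step as drawn is `O=c1o[cH:5][cH:1][cH:8][cH:3]1.O=C/[CH:7]=[CH:9]/c1ccco1>>O=C[C@H:7]1[C@H:5]2OC(=O)[C@H:3]([CH:8]=[CH:1]2)[C@@H:9]1c1ccco1`. As drawn, from left to right, this step is a Diels-Alder reaction of a 2-pyrone with an alkene.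

Comparing the two sides of the drawing, two bonds form: C3-C9 and C5-C7. The ring ester group remains intact and, in the drawn product, bridges C3 and C5. The aldehyde group stays on C7 and the furan ring stays on C9. With the pyrone drawn with alternating bonds, C1-C5 drops to a single bond, C3-C8 drops to a single bond, C9-C7 drops to a single bond, and C8-C1 rises to a double bond.

Unless something else is named, an energy here is an electronic energy at B3LYP-D3(BJ)/def2-SVP in the gas phase, and a barrier is counted from the complex of the two partners. The bond orders are of Wiberg's kind, in the IAO basis and the charges are IAO charges. The atoms to look at are C3 and C9 on one side, and C5 and C7 on the other. 1% into the stretch of the path in which the bonds change, the electronic energy at B3LYP-D3(BJ)/def2-SVP in the gas phase stands at 11.8 kcal/mol above the complex of the two partners; C3-C9 is 2.74 Å long (bond order 0.04), C5-C7 is 2.60 Å long (0.06).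

Where does the transition state lie? The transition state comes at 49% of the stretch of the path in which the bonds change. How far have the two forming bonds come there, judged by bond order? The two forming bonds have made 43% of their change in bond order at the transition state, on average: by that measure (under 40% early, over 60% late) it is central; where it lies on the way, in per cent of the stretch, is another measure. What separates C3 from C9, and C5 from C7, at that place? 49% into the stretch of the path in which the bonds change, the electronic energy at B3LYP-D3(BJ)/def2-SVP in the gas phase stands at 27.0 kcal/mol above the complex of the two partners; C3-C9 is 2.28 Å long (bond order 0.34), C5-C7 is 2.04 Å long (0.47). How high does the transition state stand above the complex? The calculation gives a barrier of 27.0 kcal/mol in electronic energy above the complex of the two partners at B3LYP-D3(BJ)/def2-SVP in the gas phase, beside a barrier of 28.2 kcal/mol in electronic energy above the complex of the two partners at ωB97M-V/def2-TZVP//B3LYP-D3(BJ)/def2-SVP in the gas phase.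

The aldehyde group on C7 is s-trans at the transition state, with its oxygen on the side of its bond to C7 away from the double bond C9-C7. Along the path the bonds change in one stage. Then C3, C9, C5 and C7 are the atoms to look at once more. 99% into the stretch of the path in which the bonds change, the electronic energy at B3LYP-D3(BJ)/def2-SVP in the gas phase stands at 1.8 kcal/mol above the complex of the two partners; C3-C9 is 1.72 Å long (bond order 0.86), C5-C7 is 1.58 Å long (0.92). The point at 99% of that stretch is not the path's end: its energy stands 5.8 kcal/mol above the minimum at the product end of the path. The calculation gives a -4.0 kcal/mol reaction energy in electronic energy between the minima at the two ends of the path at B3LYP-D3(BJ)/def2-SVP in the gas phase. With the geometries unchanged, a better level, ωB97M-V/def2-TZVP, gives this step a reaction energy of -13.4 kcal/mol.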